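`CCOC(=O)C(C)(C)[CH:5]=[O+:8][BH3-:7]`

Student: How does the hydrogen on boron get across to C5 in this adduct, and what does the move cost?

Tutor: How far has that hydrogen travelled by the time the system reaches its transition state? Begin with the drawing: `CCOC(=O)C(C)(C)[CH:5]=[O+:8][BH3-:7]>>CCOC(=O)C(C)(C)[CH2:5][O:8][BH2:7]`. The step drawn here, read from left to right, is a hydride shift from boron to carbon in the Lewis adduct of a borane and a carbonyl compound.

Read the reactant atom by atom. C5 carries one hydrogen of its own and is double-bonded to O8, which bears a formal positive charge. O8 is joined to B7, which bears a formal negative charge and holds H7 and two other hydrogens. The carbon next to C5 bears two methyl groups and the ethyl ester group. In the product, the former H7 sits on C5, and both formal charges are gone. So H7-C5 forms and B7-H7 breaks, while C5-O8 drops to a single bond. How far apart are the atoms at the saddle point, and how much of each bond change has happened there?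

The transition state shows 2.06 Å for H7-C5 and 1.24 Å for B7-H7 at the transition state. For comparison, the ends of the path have B7-H7 at 1.22 Å at the reactant end of the path and H7-C5 at 1.10 Å at the product end of the path. To gauge progress, take this convention: charges are IAO charges and bond orders are Wiberg bond orders in the IAO basis, at B3LYP-D3(BJ)/def2-SVP. H7-C5 has covered 5% of the way to its product bond order at the transition state, and B7-H7 has covered 11% of the way to its product bond order. On average the two forming and breaking bonds stand at 8% of their change in bond order. The transition state is early.

And the two bonds at oxygen? The same structure has a C5-O8 bond order of 1.51 at the transition state and a B7-O8 bond order of 0.55.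

Does the travelling hydrogen change its charge on the way there? H7 carries a charge of -0.02 e on H7 at the reactant end of the path and then a charge of -0.02 e on H7 at the transition state. Boron shows a charge of -0.25 e on B7 at the reactant end of the path and then a charge of -0.20 e on B7 at the transition state.

Now, how high is the climb? For the energies, unless the sentence names something else, read every energy as electronic energy at ωB97M-V/def2-TZVP on geometries from B3LYP-D3(BJ)/def2-SVP in the gas phase and every barrier as measured from the minimum at the reactant end of the path. The calculation arrives at a barrier that comes to 13.9 kcal/mol above the minimum at the reactant end of the path, in electronic energy at ωB97M-V/def2-TZVP//B3LYP-D3(BJ)/def2-SVP in the gas phase.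

What happens once a continuum surrounds the molecule? At B3LYP-D3(BJ)/def2-SVP, in electronic energy, the SMD (solvation model based on density) continuum model of toluene in place of the gas phase raises the barrier, counted from the reactant at its lowest located minimum, by 1.7 kcal/mol. At B3LYP-D3(BJ)/def2-SVP, in electronic energy, the SMD (solvation model based on density) continuum model of acetonitrile in place of the gas phase raises the barrier, counted from the reactant at its lowest located minimum, by 3.7 kcal/mol.

Where does the step end? The path runs in one stage. At its close stands a reaction energy that comes to -39.6 kcal/mol between the minima at the two ends of the path, in electronic energy at ωB97M-V/def2-TZVP//B3LYP-D3(BJ)/def2-SVP in the gas phase.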